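First thought on seeing the structures: a ring with a weak nitrogen-oxygen single bond should be the place to start. The step as drawn is `O=[N+]([O-])c1cccc(-c2cc[c:5](-[c:1]3[n:7][o:4][c:3](=O)[o:6]3)s2)c1>>O=[C:3]=[O:4].O=[N+]([O-])c1cccc(-c2cc[c:5]([N:7]=[C:1]=[O:6])s2)c1`. As drawn, from left to right, this step is a loss of carbon dioxide from a dioxazolone to an isocyanate (the Lossen type).

What can be read off the drawing? The five-membered ring runs through C1, N7, O4, C3 and O6, and C3 also carries a carbonyl oxygen. C1 is joined to C5 of a thiophene ring. The sulfur of that thiophene stands between C5 and the carbon that carries the nitrophenyl group. On the right of the arrow, C3 and O4 have left as carbon dioxide. N7, C1 and O6 make up the isocyanate, and C5 is bonded to N7. The drawing therefore demands four changes: C5-N7 forms, while C5-C1, N7-O4 and C3-O6 break. C1-O6 rises to a double bond, and O4-C3 rises to a double bond too.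

What barrier should such a change meet? The forecaster reasoned that the nitrogen-oxygen bond would have to stretch far before the thienyl group could migrate. It pictured C5 as electron-rich and expected the sulfur lone pair to ease the migration. It thought the remote nitro group would weaken this help only slightly. The forecaster argued that the release of carbon dioxide would mostly be paid back after the saddle. At the saddle it expected N7-O4 to be the bond that had gone furthest. It reasoned that C3-O6 should lag, since carbon dioxide would leave only once nitrogen was free. The forecaster concluded that the transition state would be central.

Now to the calculation, and the height of the climb has to be settled before anything else. Unless something else is named, an energy here is a free energy (harmonic, 1 M) at ωB97M-V/def2-TZVP on geometries from B3LYP-D3(BJ)/def2-SVP in the gas phase and a barrier is counted from the reactant at its lowest located minimum. For this step the calculation finds a barrier of 40.0 kcal/mol in free energy (harmonic, 1 M) above the reactant at its lowest located minimum at ωB97M-V/def2-TZVP//B3LYP-D3(BJ)/def2-SVP in the gas phase. The blind forecast of 28.0 kcal/mol for the barrier in free energy (harmonic, 1 M) above the reactant at its lowest located minimum at ωB97M-V/def2-TZVP//B3LYP-D3(BJ)/def2-SVP in the gas phase proved 12.0 kcal/mol too low. And what lies at the end of the step? The far side brings a reaction energy that comes to -48.1 kcal/mol in free energy (harmonic, 1 M) between the separate, relaxed molecules of the two sides at ωB97M-V/def2-TZVP//B3LYP-D3(BJ)/def2-SVP in the gas phase.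

Is there one saddle point to ask about, or an intermediate on the way? The path runs in one stage, and the saddle point has a single imaginary frequency of 415i cm-1.

What has to be known next is the geometry of that saddle, bond by bond. Take N7-O4. The path opens with N7-O4 at 1.41 Å at the reactant end of the path and arrives at N7-O4 at 1.93 Å at the transition state. The forecast of 1.90 Å for N7-O4 proved 0.03 Å too short, which counts as a hit. Take C3-O6 next. Its path runs from C3-O6 at 1.39 Å at the reactant end of the path to C3-O6 at 2.07 Å at the transition state. The forecast of 1.55 Å for C3-O6 proved 0.52 Å too short.

What about the two bonds at C5? The old link runs through C5-C1 at 1.44 Å at the reactant end of the path and C5-C1 at 1.50 Å at the transition state. The new bond shows C5-N7 at 2.12 Å, and the path ends with C5-N7 at 1.37 Å at the product end of the path.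

Which of these motions carry the crossing of the saddle? Of the stretching of the four forming and breaking bonds in the imaginary mode, N7-O4 makes up 43%, and of the stretching of the four forming and breaking bonds in the imaginary mode, C3-O6 makes up 38%. At C5, of the stretching of the four forming and breaking bonds in the imaginary mode, C5-N7 makes up 19%, and of the stretching of the four forming and breaking bonds in the imaginary mode, C5-C1 makes up 0%.

Lengths alone leave open how much bonding survives at the saddle. Charges are IAO charges and bond orders are Wiberg bond orders in the IAO basis, at B3LYP-D3(BJ)/def2-SVP. The two ring bonds under question stand at an N7-O4 bond order of 0.36 at the transition state and a C3-O6 bond order of 0.23. The bonds at C5 carry a C5-N7 bond order of 0.19 and a C5-C1 bond order of 0.90. The remaining pair shows a C1-O6 bond order of 1.48 and an O4-C3 bond order of 1.65.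

Does charge move while the ring comes apart? O6 offers a check: the path opens with -0.30 e on O6 at the reactant end of the path and comes to -0.46 e on O6 at the transition state. For O4 the same two points give -0.21 e on O4 at the reactant end of the path and -0.31 e on O4 at the transition state.

Measured against the ends of the path, how much of each change is done? N7-O4 has covered 65% of the way to its product bond order, and C3-O6 has covered 77% of the way to its product bond order. The forecast that N7-O4 would have gone furthest, with C3-O6 lagging, does not hold. C5-N7 has covered 16% of the way to its product bond order, and C5-C1 has covered 18% of the way to its product bond order.

What look does that give the saddle point as a whole? The four forming and breaking bonds have made 44% of their change in bond order on average. The blind forecast that the transition state would be central holds: the saddle point is central.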